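The reaction as drawn, `N#C[C:2]#[N+:4][O-:6].CC1(C)CC(C)(C)[C:5]1=[S:7]>>CC1(C)CC(C)(C)[C:5]12[O:6][N:4]=[C:2](C#N)[S:7]2`, shows what stands beside each reacting atom. On one side, a cyano group is attached directly to C2, the carbon of the chain C2, N4 and O6, in which N4 carries the positive formal charge and O6 the negative one. The other molecule is built on a four-membered carbon ring. The thiocarbonyl carbon C5 is a member of that ring, each of the two ring carbons bonded to it carries two methyl groups, and the remaining ring member is a methylene group. S7 is bonded to C5 alone.

As drawn, from left to right, this step is a 1,3-dipolar cycloaddition of a nitrile oxide to a thiocarbonyl group.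

Two bonds form, C2-S7 and O6-C5. S7-C5 drops to a single bond, and C2-N4 drops from a triple to a double bond. In the drawn product, C5 then belongs to two rings: the original carbon ring and a new ring made up of C5, O6, N4, C2 and S7. The cyano group stays on C2. At the transition state, the reacting atoms form a ring of five atoms.

Several questions remain open. How high is the saddle point between these two ends? What number does it take when the same geometries are treated at other levels? What does a continuum medium do to that number? Where does the step end?

For the height, unless the sentence names something else, read every energy as electronic energy at ωB97M-V/def2-TZVP on geometries from B3LYP-D3(BJ)/def2-SVP in the gas phase and every barrier as measured from the separated molecules. The saddle point carries a 9.8 kcal/mol barrier above the separated molecules, in electronic energy at ωB97M-V/def2-TZVP//B3LYP-D3(BJ)/def2-SVP in the gas phase.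

Now the level of theory. The barrier in electronic energy above the separated molecules in the gas phase, always with the saddle point and the minima on both sides as optimised at B3LYP-D3(BJ)/def2-SVP, comes to 5.5 kcal/mol at B3LYP-D3(BJ)/def2-SVP, 10.7 kcal/mol at M06-2X/6-311+G(d,p), 9.7 kcal/mol at M06-2X/6-31G(d), 12.1 kcal/mol at ωB97X-D/def2-TZVP and 9.8 kcal/mol at ωB97M-V/def2-TZVP. Each of these numbers belongs to the same saddle point. The reference for comparison is the level that supplied the geometries. Against that reference, from B3LYP-D3(BJ)/def2-SVP to M06-2X/6-31G(d)//B3LYP-D3(BJ)/def2-SVP the barrier, counted from the separated molecules, rises by 4.2 kcal/mol; both barriers are in electronic energy in the gas phase. In the same way, from B3LYP-D3(BJ)/def2-SVP to M06-2X/6-311+G(d,p)//B3LYP-D3(BJ)/def2-SVP the barrier, counted from the separated molecules, rises by 5.2 kcal/mol; both barriers are in electronic energy in the gas phase. In the third comparison, from B3LYP-D3(BJ)/def2-SVP to ωB97X-D/def2-TZVP//B3LYP-D3(BJ)/def2-SVP the barrier, counted from the separated molecules, rises by 6.6 kcal/mol; both barriers are in electronic energy in the gas phase.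

Last comes the medium, with two continuum models for each of two media. For the first medium, the barrier, counted from the separated molecules, rises by 2.3 kcal/mol on the way from the gas phase into a conductor-like polarizable continuum model of acetonitrile, at B3LYP-D3(BJ)/def2-SVP, in electronic energy. With the second model, the barrier, counted from the separated molecules, rises by 2.6 kcal/mol on the way from the gas phase into the SMD (solvation model based on density) continuum model of acetonitrile, at B3LYP-D3(BJ)/def2-SVP, in electronic energy. Turning to the other medium, the barrier, counted from the separated molecules, rises by 1.2 kcal/mol on the way from the gas phase into a conductor-like polarizable continuum model of toluene, at B3LYP-D3(BJ)/def2-SVP, in electronic energy. With its second model, the barrier, counted from the separated molecules, rises by 2.3 kcal/mol on the way from the gas phase into the SMD (solvation model based on density) continuum model of toluene, at B3LYP-D3(BJ)/def2-SVP, in electronic energy.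

That leaves the end of the step. The path shows a reaction energy of -29.7 kcal/mol between the minima at the two ends of the path, in electronic energy at B3LYP-D3(BJ)/def2-SVP in the gas phase. The step has a reaction energy of -42.0 kcal/mol between the minima at the two ends of the path, in electronic energy at ωB97M-V/def2-TZVP//B3LYP-D3(BJ)/def2-SVP in the gas phase.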